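`O=[C:9]=[CH:3]Cl.FC[CH:1]=[O:5]`

Both reactions start from the same aldehyde, `[O:5]=[CH:1]CF`, whose carbonyl carbon C1 carries the fluoromethyl group and whose carbonyl oxygen is O5. Both also end in a four-membered ring of three carbons and one oxygen. The partner in each case has C9 doubly bonded to its own oxygen and to C3, and the reaction is written for the chloro member as `O=[C:9]=[CH:3]Cl.FC[CH:1]=[O:5]>>O=[C:9]1[C@@H:3](Cl)[C@H:1](CF)[O:5]1`. In each member two bonds form, C3-C1 and C9-O5. C3-C9 drops to a single bond, and C1-O5 drops to a single bond.

The one difference lies in the partner: `O=[C:9]=[CH:3]Cl` in the chloro member, `O=[C:9]=[CH:3]F` in the fluoro member. The halogen stands directly on C3, an atom that receives one of the new bonds, and C3 is in turn the neighbour of C9, the atom that receives the other. Three questions are open. What does the exchange of one halogen for the other do to the barrier? At the transition state, does the exchange show up at C3-C1, on the halogen's own carbon, or at C9-O5, one atom away? And where does each reaction end?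

The level is ωB97M-V/def2-TZVP//B3LYP-D3(BJ)/def2-SVP in the gas phase and the energies are given in electronic energy, unless something else is named; a barrier is counted from the separated molecules. Turning to the barrier, going from the fluoro member to the chloro member raises the barrier in electronic energy above the separated molecules at ωB97M-V/def2-TZVP//B3LYP-D3(BJ)/def2-SVP in the gas phase by 5.7 kcal/mol, from 12.7 kcal/mol to 18.4 kcal/mol.

Each member has its own saddle point, and these can now be read bond by bond. For the atoms and bonds described here, by bond order is meant the Wiberg bond order in the IAO basis, by charge the IAO charge, at B3LYP-D3(BJ)/def2-SVP. As to the position along the path, the transition state is early in both members. The halogen's own carbon is the place to begin, with the new bond C3-C1 and the aldehyde carbon at its other end. In the calculation, the two members are about the same in the C3-C1 distance and the charge on C1, all at the transition state. Next comes C9-O5, the bond that starts at the neighbour of C3: C9-O5 at the transition state of the fluoro member, 1.85 Å, is longer than that bond at the transition state of the chloro member, 1.73 Å.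

The charges on the reacting atoms can be taken in the same way, starting with the atom that carries the halogen. Here the charge on C3 at the transition state of the chloro member, -0.34 e, is more negative than that at the transition state of the fluoro member, -0.03 e. At the oxygen end of the second new bond, the charge on O5 at the transition state of the chloro member, -0.35 e, is more positive than that at the transition state of the fluoro member, -0.38 e. The carbon at its other end is computed as C9 with a charge of 0.42 e at the transition state of the fluoro member and as C9 with a charge of 0.44 e at the transition state of the chloro member.

Where does each step end? Both products hold the four-membered ring, and the reaction energy in electronic energy between the separate, relaxed molecules of the two sides at ωB97M-V/def2-TZVP//B3LYP-D3(BJ)/def2-SVP in the gas phase for the fluoro member, -46.8 kcal/mol, is lower than that for the chloro member, -39.9 kcal/mol. A second pair of barriers can stand beside the pair already given: the barrier in electronic energy above the separated molecules at B3LYP-D3(BJ)/def2-SVP in the gas phase for the chloro member, 13.5 kcal/mol, is higher than that for the fluoro member, 8.7 kcal/mol.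

How does the barrier go with the C9-O5 distance at the transition state?

In this pair the lower barrier in electronic energy above the separated molecules at ωB97M-V/def2-TZVP//B3LYP-D3(BJ)/def2-SVP in the gas phase goes with the longer C9-O5 distance at the transition state.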